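The forecaster pictured two ketenes joining into a four-membered lactone ring.

As drawn, from left to right, this step is a [2+2] cycloaddition of two ketenes to a 4-alkylidene beta-lactone (the diketene type).

Partner A is `CCC(C)=[C:5]=[O:6]`, which bears C5 and O6, and partner B is `O=[C:2]=[CH:1]Br`, which bears C1 and C2. Partner A carries a methyl and an ethyl group on the carbon bound to C5, and C5 is double-bonded to O6. Partner B has a bromine and a hydrogen on C1, and C1 is double-bonded to C2. Two bonds form, C1-C5 and C2-O6.

The forecaster reasoned that the two alkyl groups would push electron density into partner A and make O6 a good nucleophile. It reasoned that the bromine would turn C2 into a strong electrophile. The forecaster concluded that O6 would attack C2 and that C1-C5 would close only afterwards. The forecaster expected a fairly short C2-O6 distance and a long C1-C5 distance at the transition state. The forecaster judged that the transition state would sit centrally between the separated molecules and the product. It reasoned that joining two molecules would cost free energy on top of the electronic barrier. The forecaster argued that the two partners would be well matched.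

Now the computed structures, one bond at a time. Start with the carbon-carbon bond that closes the ring. The optimised saddle point has C1-C5 at 1.96 Å at the transition state, and the ring at the end of the reaction has C1-C5 at 1.50 Å at the product end of the path. The blind forecast of 2.45 Å for C1-C5 at the transition state came out 0.49 Å too long.

Next comes the carbon-oxygen bond. Here the calculation places C2-O6 at 2.17 Å, set beside C2-O6 at 1.38 Å at the product end of the path. The blind forecast of 1.85 Å for C2-O6 at the transition state came out 0.32 Å too short.

Distances are easy to picture, but a chemist also wants to see how much bonding is there. For that, bond orders are Wiberg bond orders in the IAO basis and charges are IAO charges, at B3LYP-D3(BJ)/def2-SVP. The two new contacts carry a C1-C5 bond order of 0.43 at the transition state and a C2-O6 bond order of 0.19. The two double bonds of the partners show a C1-C2 bond order of 1.33 and a C5-O6 bond order of 1.51. C1-C5 has covered 42% of the way to its product bond order, and C2-O6 has covered 18% of the way to its product bond order. On average the two forming bonds stand at 30% of their change in bond order. The blind forecast that the transition state would be central does not hold: the transition state is early.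

What does the route look like? The path has a single stage. On that route, along the path C1-C5 changes before C2-O6. The blind forecast that C1-C5 would close only after O6 had attacked C2 does not hold.

Then there is the question of where the electrons go. The partners' frontier orbitals come into it here: the gap from the HOMO of partner A to the LUMO of partner B at B3LYP-D3(BJ)/def2-SVP, 3.6 eV, is smaller than the gap from the HOMO of partner B to the LUMO of partner A at B3LYP-D3(BJ)/def2-SVP, 5.7 eV. In the computed saddle point, partner A has taken up 0.22 e of charge at the transition state. O6 starts with -0.30 e on O6 at the reactant end of the path and reaches -0.44 e on O6 at the transition state. C2 starts with 0.44 e on C2 at the reactant end of the path and reaches 0.51 e on C2 at the transition state.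

Energy is what decides whether anyone would try this reaction, so it comes at the end. Barriers are counted from the separated molecules; unless something else is named they are given in free energy (low modes after Grimme, 1 M), in the gas phase, at ωB97M-V/def2-TZVP//B3LYP-D3(BJ)/def2-SVP. Overall the step has a reaction energy of -20.5 kcal/mol in free energy (low modes after Grimme, 1 M) between the separate, relaxed molecules of the two sides at ωB97M-V/def2-TZVP//B3LYP-D3(BJ)/def2-SVP in the gas phase.

What does it cost to bend the two molecules into shape? The electronic distortion energy of partner A at B3LYP-D3(BJ)/def2-SVP in the gas phase, 17.1 kcal/mol, is larger than that of partner B, 11.4 kcal/mol. The 17.1 kcal/mol of electronic energy to distort partner A, the 11.4 kcal/mol of electronic energy to distort partner B and the electronic interaction energy of -10.7 kcal/mol between them add up to the barrier of 17.8 kcal/mol in electronic energy above the separated molecules at B3LYP-D3(BJ)/def2-SVP in the gas phase.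

The figure for the whole climb remains. The calculation arrives at a barrier of 32.5 kcal/mol in free energy (low modes after Grimme, 1 M) above the separated molecules at ωB97M-V/def2-TZVP//B3LYP-D3(BJ)/def2-SVP in the gas phase. The blind forecast of 27.0 kcal/mol for the barrier in free energy (low modes after Grimme, 1 M) above the separated molecules at ωB97M-V/def2-TZVP//B3LYP-D3(BJ)/def2-SVP in the gas phase came out 5.5 kcal/mol too low.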